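Which bonds change, and between which atoms, when this ketene meets this alkyne, and what ring results? The ketene `C[C:5](=[O:7])[C:2](c1cccnc1)=[C:3]=[O:4]` has two groups on C2 besides the cumulated unit of C3 and O4. One is a pyridine ring, bonded through a ring carbon, with one further ring carbon between that point and the ring nitrogen. The other is an acetyl group, whose carbonyl carbon C5 bears a methyl group and the oxygen O7. The alkyne `CO[C:10]#[CH:9]` has a methoxy group on C10, bonded through its oxygen, and a hydrogen on C9. The product is `CO[c:10]1[o:7][c:5](C)[c:2](-c2cccnc2)[c:3](=[O:4])[cH:9]1`.

The step drawn here, read from left to right, is a [4+2] cycloaddition of an alpha-oxoketene with an alkyne to a 4H-pyran-4-one.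

The four-atom unit of the ketene is the chain O7, C5, C2, C3, and the two-atom unit of the alkyne is C10 and C9. Two bonds form, one at each end of the chain. The acetyl oxygen O7 bonds to the methoxy-bearing carbon, and O7-C10 is the new carbon-oxygen bond. The ketene carbon C3 bonds to the hydrogen-bearing carbon, and C3-C9 is the new carbon-carbon bond. Inside the chain, with the product ring read in localised bonds, C5-C2 rises to a double bond, while O7-C5 drops to a single bond and C2-C3 drops to a single bond. The triple bond C10-C9 becomes a double bond.

New in the product is a six-membered ring of one oxygen and five carbons, with O7 as the ring oxygen. C10 bears the methoxy group, C9 its hydrogen, C3 the carbonyl oxygen O4, C2 the pyridine ring and C5 the methyl group.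

Counted from the separated molecules; in this class two molecules meet at the saddle point; all at B3LYP-D3(BJ)/def2-SVP, geometries and harmonic frequencies too, as ideal gases at 298.15 K and 1 atm each. Added here are the changes in zero-point energy and thermal enthalpy and the entropy term, which is minus the temperature times the change in entropy. 5.6 kcal/mol in electronic energy, 18.6 kcal/mol in free energy: a correction of +13.0 kcal/mol. Two molecules become one unit at the saddle point, so free motion turns into vibration: the entropy term alone comes to +12.6 kcal/mol. Over 239 counted reactions of the class: a median of +12.7 kcal/mol, +11.4 kcal/mol to +13.9 kcal/mol for four in five; here it lies inside that range. Among these reactions a correction of +12.7 kcal/mol brought the electronic barrier to the one in free energy, within a margin of 1.3 kcal/mol, in at least four cases in five. 5.6 kcal/mol plus 12.7 kcal/mol makes 18.3 kcal/mol; computed: 18.6 kcal/mol; the gap, 0.3 kcal/mol, lies inside the margin.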